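Here is the step: `CC1(C)N=C(N)N=C(N)N1c1cccc(CC[C:2](CCl)=[O:6])c1.[IrH+:7]1<-2<-3<-4<-5(<-[NH2:3]CC[N:4]1S(C)(=O)=O)<-[c-]1([c]5(C)[c]2([c]4(C)[c]13C)C)C>>CC1(C)N=C(N)N=C(N)N1c1cccc(CC[C@@H:2](CCl)[OH:6])c1.[Ir+:7]<-1<-2<-3<-45([N:4](CC[NH:3]5)S(=O)(C)=O)<-[c]5(C)[c]4(C)[c]3([c]1(C)[c-]25C)C`. Start at the dihydrotriazine ring, which carries a pair of methyl groups on one carbon and an amino group on each of its other carbons. A ring nitrogen holds a benzene ring, and from the meta carbon of that benzene an ethylene chain runs to the ketone carbon C2, which bears O6 and a chloromethyl group. The partner is the iridium complex, where H7 sits on Ir7 and H3 sits on N3. In the starting complex Ir7 carries pentamethylcyclopentadienyl and a mesylated ethylenediamine. Energies and structures come from the neural network potential OrbMol v2. An arrow in the drawing shows a ligand atom that lends electrons to the metal, and neighbouring carbons with arrows are held side-on as one unit. The charges drawn on the metal and on its ring cancel, and the complex is neutral. What happens here is the reduction of a carbonyl group by an iridium hydride and the amine bound beside it. As drawn, C2-H7 and O6-H3 form while Ir7-H7 and N3-H3 break. This is one step of the cycle, from a complex taken as formed. At the start and at the end the two molecules form one complex.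

The forecaster was given the drawing, the kind of step, the method and a note on the starting form, and no number. The forecaster reasoned that the methylated carbon ring pushed density onto an electron-rich metal, which made the bond to H7 strongly hydridic, while the sulfonyl group on N4 withdrew charge, made H3 on N3 more acidic and stabilised the unsaturated amido-type metal fragment formed at the end. The chloromethyl group beside C2, it judged, made that carbon more electrophilic than in an ordinary ketone. It presumed that O6 already held a hydrogen bond to H3 at the start, so the transfers looked concerted but uneven, with H7 moving first and H3 following late, O6 taking most of it only after the saddle. In the gas phase nothing eased the charge separation, yet the ring arrangement of the transfer kept it modest, and a low barrier seemed likely. On the energy balance it set the carbon-hydrogen and oxygen-hydrogen bonds gained against the metal hydride and nitrogen-hydrogen bonds lost, and, with the activated ketone and an alcohol still hydrogen-bonded to the fragment, it looked for a step near thermoneutral and slightly uphill. The forecaster judged that the activated acceptor pointed to a somewhat early saddle, with C2-H7 still long and Ir7-H7 only moderately stretched.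

OrbMol v2 aims to copy ωB97M-V/def2-TZVPD; a small network taught at this level on like steps corrected its electronic energies. The electronic energies contain no zero-point energy, and a hydrogen moves in this step. The scale is gas-phase electronic energy, from the starting minimum. The computation yields an 18.9 kcal/mol barrier. Just one starting arrangement and conformer of the partners was followed. For the barrier the forecast stood at 8.0 kcal/mol, 10.9 kcal/mol too low. The step ends 3.9 kcal/mol above its start. The product complex faces a barrier that comes to 15.0 kcal/mol for the way back. For end minus start the forecast stood at 2.0 kcal/mol, 1.9 kcal/mol too low.

Now follow the hydride. Ir7-H7 is 1.59 Å in the reactant form and 1.91 Å in the transition structure. For Ir7-H7 in the transition state the guess stood at 1.73 Å, 0.18 Å too short. At the transition state C2-H7 is 1.23 Å, in the product form 1.10 Å. For C2-H7 at the transition state the guess came to 1.50 Å, 0.27 Å too long. Then the proton. In the reactant form N3-H3 is 1.02 Å, at the saddle point 1.18 Å. O6-H3 is 0.98 Å in the product form. No length is given for O6-H3 at the saddle point, where the method is less certain. The hydride still bridges metal and carbon at the saddle point, nearer to carbon, while the proton is on the move. The angle Ir7-H7-C2 measures 152° at the saddle, and the angle N3-H3-O6 is 164° in the transition structure. In the reactant form O6-C2 is 1.21 Å, at the transition state 1.32 Å, in the product form 1.41 Å. At the saddle point Ir7-N3 reads 2.09 Å; it is 2.15 Å in the reactant form and 1.98 Å in the product form. Ir7-N4 runs from 2.13 Å in the reactant form to 2.10 Å at the saddle point and to 2.01 Å in the product form.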